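In the step `O=C(C(F)(F)F)[C:7]#[N+:4][S-:5].COC[C:3]#[N:9]>>COC[c:3]1[s:5][n:4][c:7](C(=O)C(F)(F)F)[n:9]1`, which bonds have to be made, which are gone, and what stands at the reacting atoms? As drawn, from left to right, this step is a 1,3-dipolar cycloaddition of a nitrile sulfide to a nitrile. C7-N9 and S5-C3 are the two bonds to be made, and no bond drawn on the left is gone on the right. The left side holds two molecules. The nitrile sulfide `O=C([C:7]#[N+:4][S-:5])C(F)(F)F` is an open chain: C7 is triple-bonded to N4, N4 carries the formal positive charge and is bonded to S5, and S5 is the terminal atom with the formal negative charge. C7 bears the carbonyl carbon of a trifluoroacetyl group. The nitrile `COC[C:3]#[N:9]` has C3 triple-bonded to the terminal N9, and C3 bears a methoxymethyl group through its methylene carbon. The right side is one molecule, the thiadiazole `COC[c:3]1[n:9][c:7](C(=O)C(F)(F)F)[n:4][s:5]1`, a ring of five atoms in the sequence C3, S5, N4, C7, N9. In this ring the formal charges are gone, and C7-N4 and N9-C3 are no longer triple bonds. All energies are electronic energies in the gas phase; only the level of the energy changes: the geometries are those of B3LYP-D3(BJ)/def2-SVP; by reaction energy is meant the difference between the separate, relaxed molecules of the two sides. This step's reaction energy is -55.6 kcal/mol at B3LYP-D3(BJ)/def2-SVP and -52.6 kcal/mol at B3LYP-D3(BJ)/def2-TZVP: the reaction energy shifts by +3.0 kcal/mol. Over 61 counted steps of this class, the median shift is +3.3 kcal/mol, with eight of ten between +2.6 kcal/mol and +4.0 kcal/mol; this step, one of those counted, lies inside that span. Given a further step of the class, the class's rule gives its reaction energy at B3LYP-D3(BJ)/def2-TZVP as the one at B3LYP-D3(BJ)/def2-SVP plus 3.3 kcal/mol, usually to within 0.7 kcal/mol, as far as that span reaches from the median; such a margin covers the move from one level to the other and says nothing of the error left at the second. Worked on this step, -55.6 kcal/mol plus 3.3 kcal/mol makes -52.3 kcal/mol; the value computed at B3LYP-D3(BJ)/def2-TZVP is -52.6 kcal/mol; 0.3 kcal/mol apart, inside the margin.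

How often such an estimate holds was counted on some computed cases of the class; for further cases it may hold less often.

For steps much like this one the more reliable ωB97M-V/def2-TZVP puts the reaction energy about 11 kcal/mol lower than B3LYP-D3(BJ)/def2-TZVP does, which would make it about -64 kcal/mol for this step.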